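`O=[C:9]=[CH:10]N[CH:3]=[O:8]>>O=[C:9]1[O:8][CH:3]2N[CH:10]12` is the first reaction, and `C[C@@H](O)[C@@H:7]([OH:6])[CH:4]=[O:13]>>C[C@@H](O)[C:7](=[O:6])[CH2:4][OH:13]` is the second reaction. Which of the two has the higher barrier, the closure of a formamido ketene to a bicyclic lactone or the double hydrogen shift that turns a hydroxy aldehyde into a hydroxy ketone, and does the gap between them stay the same from electronic energy to free energy?

I start with the first reaction and read its reactant, `O=[C:9]=[CH:10]N[CH:3]=[O:8]`, from left to right. It is an open chain. At one end stands a ketene: an oxygen doubly bonded to C9, and C9 doubly bonded to C10. C10 carries one hydrogen and a nitrogen. The nitrogen carries one hydrogen of its own and links on to C3. C3 is a formyl carbon: one hydrogen, and a double bond to O8. I count the bonds to hydrogen: one on C10, one on nitrogen, one on C3. Three. I commit to that count. Now the changes. C3-C10 forms. C9-O8 forms. C10-C9 drops to a single bond. C3-O8 drops to a single bond. The outer carbonyl on C9 stays drawn double. I check the product, `O=[C:9]1[O:8][CH:3]2N[CH:10]12`. C9, O8, C3 and C10 make a ring of four atoms in the product, a lactone ring with the carbonyl at C9. C3, nitrogen and C10 make a ring of three atoms, and the two rings share the edge where C3-C10 forms. All three hydrogens sit on the atoms that held them at the start. At the saddle point the reacting atoms form a ring of four atoms: C3, C10, C9, O8. An open chain has become two fused rings, and nothing has left.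

Now the second reaction. Its reactant, `C[C@@H](O)[C@@H:7]([OH:6])[CH:4]=[O:13]`, is a chain of four carbons. A methyl group opens the chain. Next comes a carbon with one hydrogen and a hydroxy group; this carbon and its groups look the same on both sides of the arrow. Then C7, which holds H7 and the oxygen O6, and O6 holds H6. The chain ends in the aldehyde carbon C4, with one hydrogen of its own and a double bond to O13. I count the bonds to hydrogen again: three in the methyl group, one on the next carbon, one in its hydroxy group, one from C7 to H7, one from O6 to H6, one on C4. Eight. I commit to that count too. Now the changes. C7-H7 breaks. C4-H7 forms. O6-H6 breaks. O13-H6 forms. C7-O6 rises to a double bond. C4-O13 drops to a single bond. Two hydrogens move: H7 from carbon to the neighbouring carbon, H6 from oxygen to oxygen. The product, `C[C@@H](O)[C:7](=[O:6])[CH2:4][OH:13]`, has a ketone at C7 and a primary alcohol at C4. The carbonyl has moved one carbon inward along the chain. At the saddle point the reacting atoms form a ring of six atoms: C7, H7, C4, O13, H6, O6. The product itself is an open chain, like the reactant.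

Now the differences. The ketene closure joins heavy atoms to heavy atoms: two bonds form, and none breaks outright. The shift breaks two bonds and forms two, and each of the four ends on a hydrogen. The closure builds two rings; the shift builds none. One chain has a nitrogen in it; the other has two hydroxy groups and a methyl group. Then the likenesses. Each reactant has a carbonyl group whose oxygen ends singly bonded. Each product keeps every atom of its reactant. Read off the drawings, in the second reaction a hydrogen is among the atoms whose bonds form or break, in the first reaction none is; both start from one molecule and end as one.

The level is ωB97M-V/def2-TZVP on geometries from B3LYP-D3(BJ)/def2-SVP in the gas phase throughout; each barrier is counted from the minimum at the reactant end of the path. Zero-point and thermal terms come from a frequency calculation at B3LYP-D3(BJ)/def2-SVP, at 298.15 K. The barrier of the first reaction, kind by kind, in kcal/mol: 45.4 (electronic energy), 45.1 (with zero-point energy), 44.2 (enthalpy), 46.5 (free energy, harmonic, 1 atm), 46.2 (free energy, low modes after Grimme, 1 M). The barrier of the second reaction, kind by kind, in kcal/mol: 43.7 (electronic energy), 40.4 (with zero-point energy), 40.0 (enthalpy), 40.7 (free energy, harmonic, 1 atm), 40.7 (free energy, low modes after Grimme, 1 M). From 1 atm to 1 M neither free-energy barrier moves: in each reaction one species becomes one saddle point. What is left of the last step once the standard state is set aside, -0.3 in the first reaction and 0.0 kcal/mol in the second, is the low modes' treatment after Grimme.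

For the closure of the ketene chain, the first reaction's zero-point step, -0.3 kcal/mol, lies above the last tenth of the 2,894 reactions from one molecule with no hydrogen among the atoms whose bonds form or break, whose changing bonds close a ring of four: median -1.9, first and last tenth -3.3 and -0.8 kcal/mol. Turning to the double hydrogen shift, among the 1,084 reactions from one molecule with a hydrogen among the atoms whose bonds form or break, whose changing bonds close a ring of six, the zero-point step has a median of -3.9 and its first and last tenth at -5.4 and -2.1 kcal/mol: the second reaction's, -3.3 kcal/mol, lies between these two tenths. Closure and shift side by side: zero-point energy shifts the second reaction's barrier by -3.3 and the first reaction's by -0.3 kcal/mol; 3.0 kcal/mol lies between the two steps, and the lower one is the second reaction's. I counted the bonds to hydrogen off the drawings, and the calculation finds that the first reaction has three modes above 2,500 cm-1 in the reactant and three at the saddle point; the second has eight and six; in both the first count equals the number of bonds to hydrogen atoms. C7-H7 breaks and O6-H6 breaks on the way to the hydroxy ketone: of the two zero-point steps the modes above 2,500 cm-1 give +0.2 in the first reaction and -9.1 kcal/mol in the second, 9.3 kcal/mol apart, the lower in the second reaction; all other modes together give -0.5 in the first and +5.8 kcal/mol in the second. Hydrogen moves in one of my two reactions, and as in 79 of 100 pairs of this kind, the reaction with a hydrogen among the atoms whose bonds form or break has the lower zero-point step. The modes above 2,500 cm-1 are the stretches of the bonds to hydrogen; in the second reaction the two bonds to hydrogen that break have no such stretch at the saddle point, and these stretches' zero-point energy comes off the barrier. For the ketene closure set against the double hydrogen shift, in electronic energy the first reaction's barrier is the higher by 1.7 kcal/mol, in free energy (low modes after Grimme, 1 M) by 5.5 kcal/mol: the gap has grown by 3.8 kcal/mol.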